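What sits on the reacting atoms? The drawing is `C[C:1](=O)[O:2]/[C:7](C)=[CH:3]\[C:9](c1ccc(F)cc1)=[O:4]>>C[C:1](=O)[O:4]/[C:9](c1ccc(F)cc1)=[CH:3]\[C:7](C)=[O:2]`. On the left, the acetyl carbon C1 is bonded to O2, and O2 is bonded to C7, which carries a methyl group. C7 is double-bonded to C3, and C3 is joined to C9, which carries the fluorophenyl ring and the carbonyl oxygen O4. On the right, C1 sits on O4, so O4-C1 forms and O2-C1 breaks. The backbone must answer: C9-C3 rises to a double bond and C7-O2 rises to a double bond, while C3-C7 drops to a single bond and O4-C9 drops to a single bond.

As drawn, from left to right, this step is a 1,5-shift of an acyl group between the two oxygens of an enol ester of a 1,3-dicarbonyl compound.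

What could the structures alone tell us about the height of the climb? The forecaster reasoned that C1 must give up its planar ester arrangement and take partial bonds to two oxygens at once. It thought O4 a reasonable nucleophile and O2 a good leaving group. The forecaster expected the change at C1 to cost energy and to fix the height of the barrier. And the two ends? The forecaster reasoned that the aryl ring would gain from conjugation with the ketone in the reactant. It expected a weaker conjugation in the product, where the ring would sit on the enol carbon. It concluded that these effects would nearly cancel and that the step would be slightly uphill.

What has to be settled before any number means something? Energies are given in electronic energy at ωB97M-V/def2-TZVP//B3LYP-D3(BJ)/def2-SVP in the gas phase, unless something else is named, and a barrier is counted from the reactant at its lowest located minimum. On that footing the calculation gives a barrier of 13.7 kcal/mol in electronic energy above the reactant at its lowest located minimum at ωB97M-V/def2-TZVP//B3LYP-D3(BJ)/def2-SVP in the gas phase. The blind forecast of 30.0 kcal/mol for the barrier in electronic energy above the reactant at its lowest located minimum at ωB97M-V/def2-TZVP//B3LYP-D3(BJ)/def2-SVP in the gas phase lies 16.3 kcal/mol over the calculated value.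

Is that bare figure the whole answer? Zero-point energy is the vibrational energy that a molecule keeps even in its lowest state. Counting it, the saddle point carries a barrier of 13.1 kcal/mol in electronic energy with zero-point energy above the reactant at its lowest located minimum at ωB97M-V/def2-TZVP//B3LYP-D3(BJ)/def2-SVP in the gas phase. Enthalpy brings a barrier of 12.6 kcal/mol in enthalpy above the reactant at its lowest located minimum at ωB97M-V/def2-TZVP//B3LYP-D3(BJ)/def2-SVP in the gas phase. What of free energy? The harmonic treatment yields a barrier of 14.4 kcal/mol in free energy (harmonic, 1 atm) above the reactant at its lowest located minimum at ωB97M-V/def2-TZVP//B3LYP-D3(BJ)/def2-SVP in the gas phase. Grimme's treatment of the low modes yields a barrier of 13.9 kcal/mol in free energy (low modes after Grimme, 1 atm) above the reactant at its lowest located minimum at ωB97M-V/def2-TZVP//B3LYP-D3(BJ)/def2-SVP in the gas phase. Does the standard state matter? For the other state the harmonic treatment offers a barrier of 14.4 kcal/mol in free energy (harmonic, 1 M) above the reactant at its lowest located minimum at ωB97M-V/def2-TZVP//B3LYP-D3(BJ)/def2-SVP in the gas phase. Grimme's low modes in that state bring a barrier of 13.9 kcal/mol in free energy (low modes after Grimme, 1 M) above the reactant at its lowest located minimum at ωB97M-V/def2-TZVP//B3LYP-D3(BJ)/def2-SVP in the gas phase.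

From where is the count made? One further zero remains to be tried, and with it the step has a barrier of 13.7 kcal/mol in electronic energy above the minimum at the reactant end of the path at ωB97M-V/def2-TZVP//B3LYP-D3(BJ)/def2-SVP in the gas phase.

Where does the step lead? The path has a reaction energy of 0.5 kcal/mol in electronic energy between the minima at the two ends of the path at ωB97M-V/def2-TZVP//B3LYP-D3(BJ)/def2-SVP in the gas phase. The step shows a reaction energy of 0.5 kcal/mol in electronic energy between the minima at the two ends of the path at B3LYP-D3(BJ)/def2-SVP in the gas phase. The isomers have a reaction energy of 0.5 kcal/mol in electronic energy between the separate, relaxed molecules of the two sides at ωB97M-V/def2-TZVP//B3LYP-D3(BJ)/def2-SVP in the gas phase. The blind forecast of 1.0 kcal/mol for the reaction energy in electronic energy between the separate, relaxed molecules of the two sides at ωB97M-V/def2-TZVP//B3LYP-D3(BJ)/def2-SVP in the gas phase lies 0.5 kcal/mol over the calculated value and counts as a hit.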